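`C[C@:9](C(F)(F)C(F)(F)F)([CH2:5][CH:7]=[CH2:1])[CH:6]=[CH2:2]>>C/[C:9](C(F)(F)C(F)(F)F)=[CH:6]\[CH2:2][CH2:1][CH:7]=[CH2:5]`

`CCC(=O)[C@@:9](C)([CH2:5][CH:7]=[CH2:1])[CH:6]=[CH2:2]>>CCC(=O)/[C:9](C)=[CH:6]/[CH2:2][CH2:1][CH:7]=[CH2:5]`

Taken from left to right as drawn, the one reaction is a Cope rearrangement and so is the other.

Same in both the pentafluoroethyl member and the propanoyl member: one open-chain molecule on each side, built on a run of six labelled carbons, with a methyl on C9. Left-hand side, in atom order: C1 double-bonded to C7, C7 to C5, C5 to C9, C9 to C6, C6 double-bonded to C2. C9 is a quaternary carbon with an allyl arm through C5 and a vinyl arm through C6, besides the methyl and the varied group. Right-hand side: C9 double-bonded to C6, then C2, C1 and C7 in a chain, ending in C7 double-bonded to the terminal methylene C5. New on the right: C1-C2 forms as a single bond, C7-C5 rises to a double bond, and C9-C6 rises to a double bond. Gone from the left: C5-C9 breaks, C1-C7 drops to a single bond, and C6-C2 drops to a single bond. The one group changed is the substituent on C9: pentafluoroethyl in the pentafluoroethyl member, and propanoyl, attached through its carbonyl carbon, in the propanoyl member. On the left it sits directly on C9, one end of the bond that breaks. On the right it sits directly on C9 again, one end of the new C9-C6 double bond.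

One definition serves both members: right-hand side less left-hand side, taken between the reactant and the product, each at its lowest located minimum; a difference of 1.0 kcal/mol or less is too close to call; above that, the lower reaction energy is the more negative or less positive one; the four reaction energies are electronic energies, computed for the gas phase; reactants and products keep the structures optimised at B3LYP-D3(BJ)/def2-SVP, at whichever level their energy is computed.

At B3LYP-D3(BJ)/def2-SVP the pentafluoroethyl member shows a reaction energy of -4.6 kcal/mol, the propanoyl member one of -5.2 kcal/mol; the two differ by 0.6 kcal/mol: too close to call.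

The pentafluoroethyl member's reaction energy at ωB97M-V/def2-TZVP amounts to -3.9 kcal/mol, the propanoyl member's to -2.5 kcal/mol: a difference of 1.4 kcal/mol, and the pentafluoroethyl member lies lower.

The difference, the propanoyl member's reaction energy less the pentafluoroethyl member's, is itself a reaction energy: that of a formal exchange, the propanoyl member's reaction run forwards and the pentafluoroethyl member's run backwards.

On going from B3LYP-D3(BJ)/def2-SVP to ωB97M-V/def2-TZVP the reaction energy of the pentafluoroethyl member shifts by +0.7 kcal/mol, the one of the propanoyl member by +2.7 kcal/mol; with its sign, the difference is -0.6 kcal/mol before and +1.4 kcal/mol after the change, 2.0 kcal/mol apart.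

In this class, where 249 pairs of 192 reactions are counted, by size, reaction energies shift by 1.7 kcal/mol in the median and differences change by 0.7 kcal/mol; eight in ten differences change by no more than 1.3 kcal/mol; 184 pairs can be ranked at B3LYP-D3(BJ)/def2-SVP, and at ωB97M-V/def2-TZVP the ranking is unchanged in 155, reversed in none and lost, as too close, in 29; this pair was itself counted.

If a further pair from the class is to be judged, estimate the difference at ωB97M-V/def2-TZVP by the one at B3LYP-D3(BJ)/def2-SVP; eight times out of ten the two lie within 1.3 kcal/mol; of the 184 ranked pairs the ranking survives in 155; the 0.7 kcal/mol of a difference compares with 1.7 kcal/mol for a reaction energy on its own: at least double; the counts compare one setting with the other and give no verdict on either level.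

Held against that rule, this pair's difference changes by 2.0 kcal/mol, outside the rule's 1.3 kcal/mol; the call is too close at B3LYP-D3(BJ)/def2-SVP; at ωB97M-V/def2-TZVP the lower reaction energy belongs to the pentafluoroethyl member.

How often such an estimate holds was counted on some computed cases of the class; for further cases it may hold less often.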